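Two bonds have to be made in `[CH:3]#[N+:6][NH-:1].c1ccc([C:2](c2ncco2)=[O:4])cc1>>c1ccc([C@@:2]2(c3ncco3)[NH:1][N:6]=[CH:3][O:4]2)cc1`: C3-O4 and N1-C2. None is drawn as broken, yet the drawing changes elsewhere: O4-C2 drops to a single bond, and C3-N6, drawn triple on the left, is drawn double on the right. The step drawn here, read from left to right, is a 1,3-dipolar cycloaddition of a nitrile imine to a carbonyl group.

Read along the chain: C3 carries one hydrogen, N6 stands in the middle with the formal positive charge, and N1 carries one hydrogen and the formal negative charge. The ketone carbon C2 carries a phenyl ring and an oxazole ring, and both stay on it. The two ends of the chain each take one end of the carbonyl group: C3 goes to O4, N1 goes to C2. In the product, C2, N1, N6, C3 and O4 make up a five-membered ring, and C2 has four different neighbours. At the saddle point the reacting atoms form a ring of five atoms.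

I make molecules, and when I read a barrier I want to know how much of that number belongs to the level. The saddle point and the minima on both sides were optimised at B3LYP-D3(BJ)/def2-SVP, in gas phase. Every other level here is a single point on those geometries. How high is the barrier at the geometry's own level? What does each other level give for this same saddle point? And how far from the first number, and in which direction, does each one stand?

The level is B3LYP-D3(BJ)/def2-SVP in the gas phase and the energies are given in electronic energy, unless something else is named; a barrier is counted from the separated molecules. The starting value is a 4.7 kcal/mol barrier in electronic energy above the separated molecules at B3LYP-D3(BJ)/def2-SVP in the gas phase. One pair of single points differs in basis set alone, and its first member gives an 11.1 kcal/mol barrier in electronic energy above the separated molecules at B3LYP/6-31G(d)//B3LYP-D3(BJ)/def2-SVP in the gas phase. Its partner gives an 11.5 kcal/mol barrier in electronic energy above the separated molecules at B3LYP/def2-SVP//B3LYP-D3(BJ)/def2-SVP in the gas phase. Next comes a 6.9 kcal/mol barrier in electronic energy above the separated molecules at M06-2X/6-311+G(d,p)//B3LYP-D3(BJ)/def2-SVP in the gas phase. A second pair also differs in basis set alone, and it opens with a 7.1 kcal/mol barrier in electronic energy above the separated molecules at ωB97X-D/def2-SVP//B3LYP-D3(BJ)/def2-SVP in the gas phase. Its partner gives a 10.3 kcal/mol barrier in electronic energy above the separated molecules at ωB97X-D/def2-TZVP//B3LYP-D3(BJ)/def2-SVP in the gas phase.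

Now the overall change from the two starting molecules to the ring. The calculation begins here with a -44.4 kcal/mol reaction energy in electronic energy between the separate, relaxed molecules of the two sides at B3LYP-D3(BJ)/def2-SVP in the gas phase. The first pair has a -39.9 kcal/mol reaction energy in electronic energy between the separate, relaxed molecules of the two sides at B3LYP/6-31G(d)//B3LYP-D3(BJ)/def2-SVP in the gas phase. Its partner has a -38.4 kcal/mol reaction energy in electronic energy between the separate, relaxed molecules of the two sides at B3LYP/def2-SVP//B3LYP-D3(BJ)/def2-SVP in the gas phase. Next stands a -52.7 kcal/mol reaction energy in electronic energy between the separate, relaxed molecules of the two sides at M06-2X/6-311+G(d,p)//B3LYP-D3(BJ)/def2-SVP in the gas phase. The second pair opens with a -53.0 kcal/mol reaction energy in electronic energy between the separate, relaxed molecules of the two sides at ωB97X-D/def2-SVP//B3LYP-D3(BJ)/def2-SVP in the gas phase. Its partner closes the set with a -48.6 kcal/mol reaction energy in electronic energy between the separate, relaxed molecules of the two sides at ωB97X-D/def2-TZVP//B3LYP-D3(BJ)/def2-SVP in the gas phase.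

Back to the saddle point, with each barrier set against the geometry's own level, in the same order. For the first pair, in electronic energy in the gas phase, the change from B3LYP-D3(BJ)/def2-SVP to B3LYP/6-31G(d)//B3LYP-D3(BJ)/def2-SVP raises the barrier, counted from the separated molecules, by 6.4 kcal/mol. For its partner, in electronic energy in the gas phase, the change from B3LYP-D3(BJ)/def2-SVP to B3LYP/def2-SVP//B3LYP-D3(BJ)/def2-SVP raises the barrier, counted from the separated molecules, by 6.8 kcal/mol. Next, in electronic energy in the gas phase, the change from B3LYP-D3(BJ)/def2-SVP to M06-2X/6-311+G(d,p)//B3LYP-D3(BJ)/def2-SVP raises the barrier, counted from the separated molecules, by 2.2 kcal/mol. For the second pair, in electronic energy in the gas phase, the change from B3LYP-D3(BJ)/def2-SVP to ωB97X-D/def2-SVP//B3LYP-D3(BJ)/def2-SVP raises the barrier, counted from the separated molecules, by 2.4 kcal/mol. And for its partner, in electronic energy in the gas phase, the change from B3LYP-D3(BJ)/def2-SVP to ωB97X-D/def2-TZVP//B3LYP-D3(BJ)/def2-SVP raises the barrier, counted from the separated molecules, by 5.6 kcal/mol.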